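What do the drawn structures alone tell us? One partner is `C/[N+:5]([CH2-:2])=[CH:7]/C#N`. Its positively charged nitrogen N5 carries a methyl group and sits between two carbons: C2, a methylene end drawn with the negative charge, and C7, which bears one hydrogen and a cyano group. The other partner is `CN(C)C(=O)[CH:3]=[CH2:9]`. Here C9 is an unsubstituted methylene end, and C3 is the carbon next to the carbonyl of the dimethylamide group. The product is `CN(C)C(=O)[C@H:3]1[C@@H:7](C#N)[N:5](C)[CH2:2][CH2:9]1`, a five-membered ring made of one nitrogen and four carbons.

Which bonds must change to get there? C7-C3 forms, joining the carbon with the cyano group to the carbon with the amide group. C2-C9 forms, joining the two methylene ends. C3-C9 and N5-C7 each drop to a single bond. The transition state studied is the exo one, with the amide partner s-cis.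

The drawing leaves several things open. Do the two new bonds change as a pair or one after the other? Where on the path does the transition state lie? How high is the barrier, and what is left to do near the product end?

Answering any of this needs a yardstick for how much of a bond exists. A definition comes in: by bond order is meant the Wiberg bond order in the IAO basis. A convention for energies is needed as well: unless something else is named, an energy here is an electronic energy at B3LYP-D3(BJ)/def2-SVP in the gas phase, and a barrier is counted from the complex of the two partners.

Begin at the reactant end and look at the two carbon-carbon gaps that are to close. In the calculation, at 1% of the stretch of the path in which the bonds change the electronic energy at B3LYP-D3(BJ)/def2-SVP in the gas phase is 4.7 kcal/mol above the complex of the two partners, with C7-C3 at 3.08 Å (bond order 0.04), C2-C9 at 2.80 Å (0.07).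

What has to be known next is the place of the top of the climb. According to the computed path, the transition state comes at 32% of the stretch of the path in which the bonds change. By that measure, judged by how far the bond changes have come, the transition state is early.

How high is that top? The path's own answer is a 7.4 kcal/mol barrier in electronic energy above the complex of the two partners at B3LYP-D3(BJ)/def2-SVP in the gas phase. A sceptic asks at once whether a second functional on the same geometry tells something else; it yields a 9.1 kcal/mol barrier in electronic energy above the complex of the two partners at ωB97M-V/def2-TZVP//B3LYP-D3(BJ)/def2-SVP in the gas phase.

Now the question of sequence. As for the two new bonds, along the path C2-C9 changes before C7-C3. How is that pinned down? For the bond between the methylene ends, C2-C9 is half changed at 40% of the stretch of the path in which the bonds change. For the bond between the substituted carbons, C7-C3 is half changed at 65% of that stretch. Is there a pause between them? The calculation finds that along the path the bonds change in one stage.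

One thing remains to be checked: the state of the ring at the product end, where again the two new bonds are what to look at. There, at 97% of the stretch of the path in which the bonds change the electronic energy at B3LYP-D3(BJ)/def2-SVP in the gas phase is 32.4 kcal/mol below the complex of the two partners, with C7-C3 at 1.76 Å (bond order 0.85), C2-C9 at 1.54 Å (0.99).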